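The problem as set: take `O=[C:7]1[O:2][CH2:4][CH2:5]1>>[O:2]=[CH2:4].O=[C:7]=[CH2:5]` at B3LYP-D3(BJ)/def2-SVP, gas phase. What is the barrier, as electronic energy, counted from the minimum at the reactant end of the path? And how long is each breaking bond at the transition state?

I start from the drawing. The reactant `O=[C:7]1[CH2:5][CH2:4][O:2]1` is a ring of four atoms. C5-C4 breaks. C7-O2 breaks. The ring falls into `C=O` and `C=C=O`, and the reacting atoms are the four ring atoms themselves.

Now, how long are the two bonds at the saddle point? From the structures the forecaster expected the acyl carbon to ring oxygen bond to be the more stretched one, reasoning that it is weakened and that its stretching lets both fragments build up their new double bonds. The bond between the two methylene carbons should cost more to break and be only moderately elongated.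

I check against what this level gives. On the carbon-carbon bond: the blind forecast of 1.95 Å for C5-C4 at the transition state came out 0.25 Å too short. On the acyl-oxygen bond: the forecast of 2.10 Å for C7-O2 came out 0.25 Å too long. By bond order, the Wiberg bond order (IAO basis) of C5-C4 at the transition state, 0.39, and that of C7-O2, 0.39, are about the same.

Next, the height. The forecaster reasoned that ring opening and stable products should bring the barrier below that of a cyclobutane fragmentation, yet above a typical pericyclic one. On the barrier: the blind forecast of 45.0 kcal/mol for the barrier in electronic energy above the minimum at the reactant end of the path came out 11.8 kcal/mol too low.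

I commit.

To sum up, the barrier is 56.8 kcal/mol in electronic energy, counted from the reactant, at B3LYP-D3(BJ)/def2-SVP in the gas phase. At the saddle point C5-C4 is 2.20 Å and C7-O2 is 1.85 Å.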